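`Cl/[CH:4]=[CH:8]\[O:9][CH2:3][CH:7]=[CH2:6]`

Two bonds have to be dealt with before anything else is asked. C4-C6 forms, and O9-C3 breaks. The starting structure is `Cl/[CH:4]=[CH:8]\[O:9][CH2:3][CH:7]=[CH2:6]`, an allyl group on O9 and a chlorinated vinyl group on the other side of the same oxygen. Reading along the chain, C4 is joined to C8, C8 to O9, O9 to C3, C3 to C7, and C7 to C6. Once C4 and C6 meet, the reacting atoms form a ring of six atoms at the transition state. Around that ring the remaining bonds shift as well: C8-O9 rises to a double bond, C3-C7 rises to a double bond, C4-C8 drops to a single bond, and C7-C6 drops to a single bond. Written out whole, the change is `Cl/[CH:4]=[CH:8]\[O:9][CH2:3][CH:7]=[CH2:6]>>Cl[C@@H:4]([CH2:6][CH:7]=[CH2:3])[CH:8]=[O:9]`.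

Where is the fork, if the bonds are the same? It lies in the shape of the six-membered ring at the saddle point. One path goes by the name chair and ends in `[CH2:3]=[CH:7][CH2:6][C@H:4](Cl)[CH:8]=[O:9]`. The other goes by the name boat and ends in `[CH2:3]=[CH:7][CH2:6][C@@H:4](Cl)[CH:8]=[O:9]`. C4 carries the chlorine and becomes a stereocentre, and the two products as drawn are mirror images, but the hand drawn is arbitrary, since each path gives both enantiomers. What has to be known, then? How far apart are the reacting atoms at each saddle point, how far has each bond come, and how high is each barrier from the common starting structure?

Take the chair path and its distances. The optimised saddle point has 2.41 Å for C4-C6 and 1.98 Å for O9-C3 at the chair transition state. A distance alone says nothing on how much of a bond is made, and a measure is needed: by bond order is meant the Wiberg bond order in the IAO basis, at B3LYP-D3(BJ)/def2-SVP. On that measure C4-C6 stands at 29% of its change in bond order at the chair transition state, while O9-C3 stands at 59% of its change in bond order. As for the sequence, at the chair transition state, O9-C3 is further along than C4-C6.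

Now the same questions for the boat path. Its saddle point has 2.48 Å for C4-C6 and 2.09 Å for O9-C3 at the boat transition state. There C4-C6 stands at 28% of its change in bond order, and O9-C3 stands at 66% of its change in bond order. For the sequence here, at the boat transition state, O9-C3 is further along than C4-C6. Where along the way do the two saddle points lie? In the calculation the transition state is central in both paths.

Geometry gives no height. Before any energy is named its convention must be fixed: what follows is electronic energy at ωB97M-V/def2-TZVP on geometries from B3LYP-D3(BJ)/def2-SVP in the gas phase wherever nothing else is named, with each barrier counted from the reactant at its lowest located minimum. With the zero shared by both paths, from the boat path to the chair path the barrier in electronic energy above the reactant at its lowest located minimum at ωB97M-V/def2-TZVP//B3LYP-D3(BJ)/def2-SVP in the gas phase goes down by 4.0 kcal/mol, from 35.9 kcal/mol to 31.9 kcal/mol. On these computed barriers the chair path is favoured over the boat path, of the paths computed.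

Does the product side tell the paths apart? The two paths give the same racemic product, and the reaction energy in electronic energy between the separate, relaxed molecules of the two sides at ωB97M-V/def2-TZVP//B3LYP-D3(BJ)/def2-SVP in the gas phase on the boat path, -19.4 kcal/mol, and that on the chair path, -19.4 kcal/mol, are about the same.

What remains is to set the saddle points side by side, one bond at a time. For the breaking bond, O9-C3 at the boat transition state, 2.09 Å, is longer than that bond at the chair transition state, 1.98 Å. On the bond-order measure, the share of its change in bond order that O9-C3 has made at the chair transition state, 59%, is smaller than that at the boat transition state, 66%. For the forming bond the same measure is asked, and the share of its change in bond order that C4-C6 has made at the boat transition state, 28%, and that at the chair transition state, 29%, are about the same. Its length is the other thing to check: C4-C6 at the chair transition state, 2.41 Å, is shorter than that bond at the boat transition state, 2.48 Å.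

Does the gap hang on the method chosen for the energy? At the geometry's own method the barrier in electronic energy above the reactant at its lowest located minimum at B3LYP-D3(BJ)/def2-SVP in the gas phase on the chair path, 26.4 kcal/mol, is lower than that on the boat path, 28.8 kcal/mol.

And the length of the forming bond, set against the barrier?

In this pair the lower barrier in electronic energy above the reactant at its lowest located minimum at ωB97M-V/def2-TZVP//B3LYP-D3(BJ)/def2-SVP in the gas phase goes with the shorter C4-C6 distance at the transition state.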